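In `C[C@@H:1]1[S:2][CH:8]=[C:4]1c1ccoc1>>C/[CH:1]=[C:4](\c1ccoc1)[CH:8]=[S:2]`, S2-C1 breaks, C4-C1 rises to a double bond, S2-C8 rises to a double bond and C8-C4 drops to a single bond. No atoms that stand apart in the reactant are joined in the product.

The step drawn here, read from left to right, is a four-electron ring opening of a 2H-thiete.

What is the reactant? It is a four-membered ring of one sulfur and three carbons, in the sequence C1, S2, C8, C4. The drawing gives this ring one double bond, C8-C4.

What sits at the reacting atoms? C1 is a stereocentre and bears a methyl group and a hydrogen. C8 bears a hydrogen. C4 bears a furan ring, joined through a beta carbon of the furan.

What is the product? It is a thioaldehyde, with S2 at the end of the chain S2, C8, C4, C1. The alkene at C4-C1 is drawn with the methyl group trans to C8, and C1 is no stereocentre in this structure.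

The zero of every barrier is the reactant at its lowest located minimum; one level serves throughout, B3LYP-D3(BJ)/def2-SVP, and the energies are electronic; a solvent model enters by single points alone, on the geometries optimised in the gas phase.

From the gas phase to a conductor-like polarizable continuum model of toluene this step's barrier goes from 22.7 kcal/mol to 22.1 kcal/mol: a change of -0.6 kcal/mol.

In the class as counted, 106 steps, a median shift of -0.6 kcal/mol is found, and a span of -1.1 kcal/mol to -0.1 kcal/mol for eight of ten; this step, itself counted, lies within that span.

Should a further step of the class come up, its barrier in the gas phase less 0.6 kcal/mol stands for the one in the conductor-like model of toluene, plus or minus 0.5 kcal/mol, the span's greatest distance from the median; the margin takes up the spread of the shift: how near a continuum model comes to a real solvent is another matter; more than half of the median shift is margin here (0.5 kcal/mol of 0.6 kcal/mol): the direction carries to a further step, the size much less so.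

For the step at hand, 22.7 kcal/mol less 0.6 kcal/mol gives 22.1 kcal/mol, the very value computed in the conductor-like model of toluene, to the tenth; with nothing taken off the gap would be 0.6 kcal/mol.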